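Which way round does the alkyne add when `Cl[C:9]#[N+:6][N-:3]c1ccccc1` meets `C[C:7]#[C:5]SC`?

Let us start with what the two drawings show. In the chlorine-bearing molecule, carbon C9 carries the chlorine and is triple-bonded to N6, which bears the formal plus charge. Next to N6 stands N3 with the formal minus charge, and N3 carries the phenyl ring. So this molecule offers two reacting ends: the chlorine-bearing carbon C9 and the phenyl-bearing nitrogen N3. In the alkyne, the triple bond joins C5 and C7. C5 carries the methylthio group through its sulfur, and C7 carries a methyl group. The two alkyne carbons have different neighbours, so the two ends can meet them in two ways.

One way, drawn with its labels, is `Cl[C:9]#[N+:6][N-:3]c1ccccc1.CS[C:5]#[C:7]C>>CS[c:5]1[c:9](Cl)[n:6][n:3](-c2ccccc2)[c:7]1C`. Here C9-C5 forms and N3-C7 forms, giving `CS[c:5]1[c:9](Cl)[n:6][n:3](-c2ccccc2)[c:7]1C`. The carbon with the methylthio group ends up bonded to carbon C9, and this is the methylthio-bearing carbon at carbon path. The other way is `Cl[C:9]#[N+:6][N-:3]c1ccccc1.CS[C:5]#[C:7]C>>CS[c:5]1[n:3](-c2ccccc2)[n:6][c:9](Cl)[c:7]1C`. Here C9-C7 forms and N3-C5 forms, giving `CS[c:5]1[c:7](C)[c:9](Cl)[n:6][n:3]1-c1ccccc1`. The carbon with the methylthio group ends up bonded to nitrogen N3, and this is the methylthio-bearing carbon at nitrogen path. Both products hold the same five ring atoms, C5, C7, N3, N6 and C9, in a different order around the ring.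

What could one forecast from the structures alone? The forecaster reasoned that C9 would be the electron-poor end and would lead the bond formation. It argued that the sulfur lone pair should push density into the triple bond and that the donating orbital would sit mainly on C7. It reasoned that C5 would stabilise positive charge as the bonds start to form. The forecaster concluded that C9 should pair with C7 and that N3 should close onto C5. The forecaster judged that the methylthio group would sit more comfortably at the carbon meeting N3 than at the carbon meeting the chlorine-bearing C9. The forecaster expected that the methylthio-bearing carbon at nitrogen path would have the lower barrier and would lie below the other by a gap of definite size.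

For the energies, the level is ωB97M-V/def2-TZVP//B3LYP-D3(BJ)/def2-SVP in the gas phase and the energies are given in electronic energy, unless something else is named; a barrier is counted from the separated molecules. The blind forecast that the methylthio-bearing carbon at nitrogen path would have the lower barrier does not hold: the barrier in electronic energy above the separated molecules at ωB97M-V/def2-TZVP//B3LYP-D3(BJ)/def2-SVP in the gas phase on the methylthio-bearing carbon at nitrogen path, 6.8 kcal/mol, is higher than that on the methylthio-bearing carbon at carbon path, 5.1 kcal/mol. As for the size of the gap, the blind forecast of 3.0 kcal/mol for the gap by which the methylthio-bearing carbon at nitrogen path would lie below the other, both barriers taken in electronic energy above the separated molecules at ωB97M-V/def2-TZVP//B3LYP-D3(BJ)/def2-SVP in the gas phase, came out 4.7 kcal/mol too large.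

The methylthio-bearing carbon at carbon path is favoured over the methylthio-bearing carbon at nitrogen path, of the paths computed, and the barrier in electronic energy above the separated molecules at ωB97M-V/def2-TZVP//B3LYP-D3(BJ)/def2-SVP in the gas phase of the methylthio-bearing carbon at nitrogen path lies 1.7 kcal/mol above that of the methylthio-bearing carbon at carbon path.

What about the overall energy change once the ring has closed? The reaction energy in electronic energy between the separate, relaxed molecules of the two sides at ωB97M-V/def2-TZVP//B3LYP-D3(BJ)/def2-SVP in the gas phase on the methylthio-bearing carbon at nitrogen path, -114.6 kcal/mol, is higher than that on the methylthio-bearing carbon at carbon path, -115.7 kcal/mol.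

Now to the transition states, where on each path the reacting atoms form a ring of five atoms. How far have the bonds come there? For that question, bond orders are Wiberg bond orders in the IAO basis and charges are IAO charges, at B3LYP-D3(BJ)/def2-SVP. The transition state is early in both paths. The two paths are about the same in the mean share of their change in bond order that the two forming bonds have made, the charge on C9 and the charge on N3, all at the transition state.

Where, then, do the two transition states differ? Take the two new bonds of the path through C9-C5 and N3-C7. At the transition state of the methylthio-bearing carbon at carbon path, C9-C5 and N3-C7 are about equally far along. How evenly do the new bonds grow on each path? Across the pair, the synchronicity at the transition state of the methylthio-bearing carbon at carbon path, 0.84, is larger than that at the transition state of the methylthio-bearing carbon at nitrogen path, 0.74.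

And the alkyne carbons themselves? The calculation has C5 with a charge of -0.24 e at the transition state of the methylthio-bearing carbon at carbon path beside C7 with a charge of -0.04 e. The rival path shows C7 with a charge of -0.04 e at the transition state of the methylthio-bearing carbon at nitrogen path beside C5 with a charge of -0.24 e.

One more comparison remains, taken at the level that supplied the geometries. The barrier in electronic energy above the separated molecules at B3LYP-D3(BJ)/def2-SVP in the gas phase on the methylthio-bearing carbon at carbon path, 1.2 kcal/mol, and that on the methylthio-bearing carbon at nitrogen path, 0.8 kcal/mol, are about the same.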